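`C[C@@:9]1(C2CC2)[O:8][O:6][O:4][CH2:5]1`

Ring substituents, for later me: C9 carries a methyl group and a cyclopropyl group, and its ring neighbour C5 is a plain methylene with two hydrogens. The step as drawn is `C[C@@:9]1(C2CC2)[O:8][O:6][O:4][CH2:5]1>>[O:4]=[CH2:5].C/[C:9](C1CC1)=[O+:8]\[O-:6]`. The step drawn here, read from left to right, is a cycloreversion of a primary ozonide to a carbonyl oxide and a carbonyl compound.

Left side: one molecule, a five-membered ring of C9, O8, O6, O4 and C5, with the three oxygens in a chain linking the two carbons. C9 is drawn as a stereocentre. Right side: two molecules. One is formaldehyde, built from C5 and O4. The other is the carbonyl oxide, a chain of C9, O8 and O6, with a formal plus on O8 and a formal minus on O6. C9-C5 breaks and O6-O4 breaks, so the ring opens at two places. No new bond joins a new pair of atoms. C9-O8 rises to a double bond, and O4-C5 rises to a double bond.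

The comparison is of electronic energies in the gas phase; each reaction energy is taken between the separate, relaxed molecules of the two sides; the geometries come from B3LYP-D3(BJ)/def2-SVP and stay the same at both levels. From B3LYP/def2-SVP to B3LYP-D3(BJ)/def2-SVP this step's reaction energy goes from -6.6 kcal/mol to -2.2 kcal/mol: a shift of +4.4 kcal/mol. In this class, with 31 steps counted, the same change of level shifts the reaction energy by +4.4 kcal/mol in the median, by +3.4 kcal/mol to +5.3 kcal/mol in eight of ten; among those counted, this step lies inside that span. For a further step of this class, its reaction energy at B3LYP/def2-SVP plus 4.4 kcal/mol stands for the one at B3LYP-D3(BJ)/def2-SVP, with a margin of 1.0 kcal/mol (how far the span above reaches from its median); that margin is on the change of level alone. Worked on this step, -6.6 kcal/mol plus 4.4 kcal/mol makes -2.2 kcal/mol: the value at B3LYP-D3(BJ)/def2-SVP, to the tenth.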